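`O=[C:4]1[CH2:3][C:9](C2CCC2)=[CH:2][CH2:8][O:1]1`

Two bonds have to break here, C3-C4 and C8-O1. The starting lactone `O=[C:4]1[CH2:3][C:9](C2CCC2)=[CH:2][CH2:8][O:1]1` is a six-membered ring with a cyclobutyl group on one alkene carbon. C4 is its carbonyl carbon and O1 its ring oxygen. In the same step, O1-C4 rises to a double bond, and C4 and O1 leave as carbon dioxide, `O=C=O`. C3-C9 and C2-C8 each rise to a double bond, while C9-C2 drops to a single bond. That leaves the diene `[CH2:8]=[CH:2][C:9](=[CH2:3])C1CCC1`, with the cyclobutyl group still on C9.

The saddle point and the minima on both sides were optimised at B3LYP-D3(BJ)/def2-SVP in gas phase, and every other level here is a single point on those structures. Two things are open. How high is the barrier to losing carbon dioxide, and does the whole change cost energy or pay it back? And how far do those two numbers differ from one level to another?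

For the figures here, energies are given in electronic energy at B3LYP-D3(BJ)/def2-SVP in the gas phase, unless something else is named, and a barrier is counted from the reactant at its lowest located minimum. The step faces a barrier of 37.3 kcal/mol in electronic energy above the reactant at its lowest located minimum at B3LYP-D3(BJ)/def2-SVP in the gas phase. The overall change comes to a reaction energy of 3.5 kcal/mol in electronic energy between the separate, relaxed molecules of the two sides at B3LYP-D3(BJ)/def2-SVP in the gas phase.

The next level to read works on the structures already in hand. That calculation gives a barrier of 38.8 kcal/mol in electronic energy above the reactant at its lowest located minimum at B3LYP/def2-SVP//B3LYP-D3(BJ)/def2-SVP in the gas phase. For the overall change it has a reaction energy of -0.1 kcal/mol in electronic energy between the separate, relaxed molecules of the two sides at B3LYP/def2-SVP//B3LYP-D3(BJ)/def2-SVP in the gas phase. Set against B3LYP-D3(BJ)/def2-SVP, B3LYP/def2-SVP//B3LYP-D3(BJ)/def2-SVP raises the barrier, counted from the reactant at its lowest located minimum, by 1.5 kcal/mol, both in electronic energy in the gas phase.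

Now change the basis set alone: what does B3LYP-D3(BJ)/def2-TZVP give for this lactone? The step now faces a barrier of 34.6 kcal/mol in electronic energy above the reactant at its lowest located minimum at B3LYP-D3(BJ)/def2-TZVP//B3LYP-D3(BJ)/def2-SVP in the gas phase. The overall change comes out as a reaction energy of -2.6 kcal/mol in electronic energy between the separate, relaxed molecules of the two sides at B3LYP-D3(BJ)/def2-TZVP//B3LYP-D3(BJ)/def2-SVP in the gas phase. Set against B3LYP-D3(BJ)/def2-SVP, B3LYP-D3(BJ)/def2-TZVP//B3LYP-D3(BJ)/def2-SVP lowers the barrier, counted from the reactant at its lowest located minimum, by 2.7 kcal/mol, both in electronic energy in the gas phase.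

Two levels remain, which share a functional and differ in basis set. With the smaller basis set of that pair, what does a chemist read off? The computed step has a barrier of 45.9 kcal/mol in electronic energy above the reactant at its lowest located minimum at M06-2X/6-31G(d)//B3LYP-D3(BJ)/def2-SVP in the gas phase, and the overall change is a reaction energy of 8.6 kcal/mol in electronic energy between the separate, relaxed molecules of the two sides at M06-2X/6-31G(d)//B3LYP-D3(BJ)/def2-SVP in the gas phase. Set against B3LYP-D3(BJ)/def2-SVP, M06-2X/6-31G(d)//B3LYP-D3(BJ)/def2-SVP raises the barrier, counted from the reactant at its lowest located minimum, by 8.6 kcal/mol, both in electronic energy in the gas phase.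

The remaining level completes the set. Here the step shows a barrier of 44.7 kcal/mol in electronic energy above the reactant at its lowest located minimum at M06-2X/def2-TZVP//B3LYP-D3(BJ)/def2-SVP in the gas phase. The overall change stands at a reaction energy of 2.7 kcal/mol in electronic energy between the separate, relaxed molecules of the two sides at M06-2X/def2-TZVP//B3LYP-D3(BJ)/def2-SVP in the gas phase. Set against B3LYP-D3(BJ)/def2-SVP, M06-2X/def2-TZVP//B3LYP-D3(BJ)/def2-SVP raises the barrier, counted from the reactant at its lowest located minimum, by 7.4 kcal/mol, both in electronic energy in the gas phase.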